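I begin with what the forecaster could see. It had the structures, the bonds that change, the level and the medium. It had no number of the calculation, neither an energy nor a length. So I put the drawing down and read it from there.

Here is the step as drawn: `C=[C:6]([C:8](=O)[C:1](=C)C)[C:3](C)=O>>C=[C:1](C)[C:3](C)=O.C=[C:6]=[C:8]=O`

I go through the reactant atom by atom. C6 carries a methylene end and two carbonyl carbons. One of these is C3, which also bears a methyl group, so C3 is an acetyl carbon. The other is C8, and C8 is joined to C1. C1 carries a methylene end and a methyl group. That settles the skeleton.

Now the products. One fragment is `C=[C:1](C)[C:3](C)=O`, and it holds C1 and C3 bonded to each other. The other is `C=[C:6]=[C:8]=O`, the C6 and C8 pair with its methylene end and its oxygen. I can name the changes now. C3-C1 forms. C8-C1 breaks. C3-C6 breaks. C8-C6 rises to a double bond. The acetyl carbon C3 moves from C6 to C1, and C8 lets go of C1. The reacting atoms C3, C1, C8 and C6 make a ring of four atoms at the transition state.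

What should such a step cost? The forecaster reasoned that a four-centre shift carries a geometric and orbital penalty. It judged the departing cumulene to be a high-energy species. It expected the whole step to be substantially endothermic. It concluded that the transition state should sit late and look like the products. The forecaster thought the barrier should be that of a thermally disfavoured four-centre acyl transfer coupled to fragmentation. It pictured the forming C3-C1 and the breaking C8-C1 at the same length at the saddle point. It expected both to be stretched relative to a normal single bond.

Those are the claims to test. I take them one at a time.

Energy comes next. The level is ωB97M-V/def2-TZVP//B3LYP-D3(BJ)/def2-SVP in the gas phase and the energies are given in electronic energy, unless something else is named; a barrier is counted from the minimum at the reactant end of the path. I begin with the two ends of the path. The computed step carries a reaction energy in electronic energy between the minima at the two ends of the path at ωB97M-V/def2-TZVP//B3LYP-D3(BJ)/def2-SVP in the gas phase that comes to 41.3 kcal/mol. Now the height of the saddle point. The barrier in electronic energy above the minimum at the reactant end of the path in the gas phase, always with the saddle point and the minima on both sides as optimised at B3LYP-D3(BJ)/def2-SVP, comes to 83.1 kcal/mol at B3LYP-D3(BJ)/def2-SVP, 85.3 kcal/mol at M06-2X/def2-TZVP and 86.3 kcal/mol at ωB97M-V/def2-TZVP. The blind forecast of 52.0 kcal/mol for the barrier in electronic energy above the minimum at the reactant end of the path at ωB97M-V/def2-TZVP//B3LYP-D3(BJ)/def2-SVP in the gas phase came out 34.3 kcal/mol too low.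

I move to the geometry. The located saddle point has a single imaginary frequency of 600i cm-1. I take the forming bond. I note C3-C1 at 1.51 Å at the product end of the path. I hold that beside C3-C1 at 1.87 Å at the transition state. The forecast of 2.05 Å for C3-C1 came out 0.18 Å too long.

Now the bond to C8. I start from C8-C1 at 1.50 Å at the reactant end of the path. Then comes C8-C1 at 2.23 Å at the transition state. The forecast of 2.05 Å for C8-C1 came out 0.18 Å too short.

The third bond is C3-C6. In the calculation I have C3-C6 at 1.52 Å at the reactant end of the path, then C3-C6 at 1.60 Å at the transition state.

What does the motion over the saddle point look like? Of the stretching of the three forming and breaking bonds in the imaginary mode, C3-C1 makes up 45%. Of the stretching of the three forming and breaking bonds in the imaginary mode, C8-C1 makes up 49%. Of the stretching of the three forming and breaking bonds in the imaginary mode, C3-C6 makes up 6%.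

How far has each bond come? By bond order is meant the Wiberg bond order in the IAO basis, by charge the IAO charge, at B3LYP-D3(BJ)/def2-SVP. The two bonds at C1 show C3-C1 with a bond order of 0.56 at the transition state and C8-C1 with a bond order of 0.22. The two bonds at C6 show C3-C6 with a bond order of 0.78 and C8-C6 with a bond order of 1.23. One atom deserves a look of its own. I set a charge of 0.34 e on C8 at the reactant end of the path beside a charge of 0.49 e on C8 at the transition state.

I turn the bond orders into progress, one bond at a time. C3-C1 has covered 56% of the way to its product bond order. C8-C1 has covered 79% of the way to its product bond order. C3-C6 has covered 20% of the way to its product bond order. Now the saddle point as a whole. The three forming and breaking bonds have made 51% of their change in bond order on average. The blind forecast that the transition state would be late does not hold: the saddle point is central.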